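A fluorine atom and a phenyl group sit at one end of the open-chain cation in `F/[CH:1]=[C:4](\c1ccccc1)[CH+:6][CH:8]=[CH2:2]>>F[C@@H:1]1[CH2:2][CH+:8][CH:6]=[C:4]1c1ccccc1`: the fluorine on C1, the phenyl group on C4, its neighbour across a double bond. As drawn, from left to right, this step is a 4 pi electrocyclic ring closure of a pentadienyl cation. The reactant, `F/[CH:1]=[C:4](\c1ccccc1)[CH+:6][CH:8]=[CH2:2]`, is a chain of five carbons. C1 carries the fluorine and one hydrogen and is doubly bonded to C4. C4 bears the phenyl group and is joined by a single bond to C6, the carbon drawn with the positive charge, which carries one hydrogen. C6 is joined to C8, which also carries one hydrogen, and C8 is doubly bonded to C2, a methylene end with no substituent. The fluorine and the phenyl group are thus the only substituents on the chain, and C6, C8 and C2 bear hydrogen alone. The two ends of the chain are C1 and C2. C2-C1 is the one bond that forms in this step, and no bond breaks. C2-C8 drops to a single bond, and C4-C1 drops to a single bond. The product, `F[C@@H:1]1[CH2:2][CH+:8][CH:6]=[C:4]1c1ccccc1`, is a five-membered carbon ring, closed by the new C2-C1 bond. In it C1 is a stereocentre bearing fluorine and hydrogen, C2 is a ring methylene, the positive charge is drawn on C8, and the one double bond of the ring joins C6 to C4, which keeps the phenyl group. Geometries from B3LYP-D3(BJ)/def2-SVP; on them electronic energies in the gas phase, barriers from the reactant at its lowest located minimum. -0.9 kcal/mol: by so much this step's barrier moves from B3LYP/def2-SVP, 9.0 kcal/mol, to B3LYP-D3(BJ)/def2-SVP, 8.1 kcal/mol. Eight of ten of the 87 steps of its class computed alike show a move between -2.3 kcal/mol and -0.2 kcal/mol, with a median of -1.2 kcal/mol: this step lies inside that span. Add the class's median to a barrier at B3LYP/def2-SVP: in eight of ten or more of these steps the sum lay within 1.1 kcal/mol of the barrier at B3LYP-D3(BJ)/def2-SVP; on a next step of the class allow for as much. This step's own sum, 7.8 kcal/mol, misses its barrier at B3LYP-D3(BJ)/def2-SVP by 0.3 kcal/mol: within the allowance; without the median added the miss is 0.9 kcal/mol; this step is one of the 87 steps counted.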